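Take the drawing as it stands, `CCC(=O)[C:7]#[N+:6][S-:3].C1C[C:4](=[O:5])CCO1>>CCC(=O)[C:7]1=[N:6][S:3][O:5][C:4]12CCOCC2`, and ask what sits on the reacting atoms. Partner A is `CCC(=O)[C:7]#[N+:6][S-:3]`, which bears S3, N6 and C7, and partner B is `[O:5]=[C:4]1CCOCC1`, which bears C4 and O5. C7 carries a carbonyl group that bears an ethyl group, and a triple bond ties C7 to N6, which is bonded to S3, with a formal positive charge on N6 and a formal negative charge on S3. Partner B is a six-membered ring with one ring oxygen. C4 is its carbonyl carbon, O5 is the carbonyl oxygen, and two methylene groups stand between C4 and the ring oxygen on either side.

The step drawn here, read from left to right, is a 1,3-dipolar cycloaddition of a nitrile sulfide to a carbonyl group. This way round is one of two ways in which these two partners could add; calculation alone does not settle which way such partners take in an experiment.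

What must change? Two bonds form, C7-C4 and S3-O5, and these close a ring through C7, N6, S3, O5 and C4. The triple bond C7-N6 is drawn double in the product, and C4-O5 drops to a single bond. The drawing gives the bonds and the groups and stays silent on the path, so each open point has to be asked in turn.

Does the path stop at an intermediate on the way? In the calculation, along the path the bonds change in one stage.

How long are the new bonds at the saddle point? The optimised structure has C7-C4 at 1.97 Å and S3-O5 at 2.48 Å at the transition state, against C7-C4 at 1.54 Å at the product end of the path and S3-O5 at 1.70 Å.

Lengths of two different bonds still leave open how far each has come, and a sceptic wants a common measure. Here bond orders are Wiberg bond orders in the IAO basis and charges are IAO charges, at B3LYP-D3(BJ)/def2-SVP. On that measure, C7-C4 stands at 45% of its change in bond order at the transition state, and S3-O5 stands at 29% of its change in bond order. Which of the two new bonds has come further? C7-C4 is further along than S3-O5 at the transition state, because the bond order of C7-C4 at the transition state, 0.43, is larger than that of S3-O5, 0.25.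

Where between reactant and product does the saddle point lie? On average the two forming bonds stand at 37% of their change in bond order at the transition state, and the transition state is early.

Which partner gives up charge on the way there? Partner A has given up 0.17 e of charge at the transition state, and partner B has taken up 0.17 e of charge at the transition state. The frontier orbitals point the other way: the gap from the HOMO of partner B to the LUMO of partner A at B3LYP-D3(BJ)/def2-SVP, 4.1 eV, is smaller than the gap from the HOMO of partner A to the LUMO of partner B at B3LYP-D3(BJ)/def2-SVP, 5.8 eV.

Now the energies, and what they are counted from has to be clear. Unless something else is named, an energy here is an electronic energy at ωB97M-V/def2-TZVP on geometries from B3LYP-D3(BJ)/def2-SVP in the gas phase and a barrier is counted from the complex of the two partners. The climb comes out as a barrier of 26.7 kcal/mol above the complex of the two partners, in electronic energy at ωB97M-V/def2-TZVP//B3LYP-D3(BJ)/def2-SVP in the gas phase.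

What does it cost to bend each partner into shape? The electronic distortion energy of partner A at B3LYP-D3(BJ)/def2-SVP in the gas phase, 21.4 kcal/mol, is larger than that of partner B, 14.2 kcal/mol. Against that cost stands an electronic interaction energy of -21.0 kcal/mol between the two distorted partners at the transition state at B3LYP-D3(BJ)/def2-SVP in the gas phase.

Where does the step end? The path closes with a reaction energy that comes to -23.4 kcal/mol between the minima at the two ends of the path, in electronic energy at ωB97M-V/def2-TZVP//B3LYP-D3(BJ)/def2-SVP in the gas phase.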